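Let us begin with what stands on the board, and we write the two molecules with labels on the atoms that react: `c1ccc(S/[CH:5]=[CH:6]/[CH:4]=[CH2:8])cc1` and `C[C:1]#[C:2]C#N`. The first is a diene. Its phenylthio group sits on C5, C5 is double-bonded to C6, C6 is joined to C4, and C4 is double-bonded to C8, a methylene end. The sulfur therefore stands on one terminus of the diene, and the other terminus carries only hydrogens. The second molecule is an alkyne, with a methyl group on C1 and a cyano group on C2.

The two termini of the diene have to bond to the two alkyne carbons, and we can pair them in two ways. Here is the meta path: `c1ccc(S/[CH:5]=[CH:6]/[CH:4]=[CH2:8])cc1.C[C:1]#[C:2]C#N>>C[C:1]1=[C:2](C#N)[CH2:8][CH:4]=[CH:6][C@H:5]1Sc1ccccc1`. On this path C8-C2 forms and C5-C1 forms. Here is the ortho path: `c1ccc(S/[CH:5]=[CH:6]/[CH:4]=[CH2:8])cc1.C[C:1]#[C:2]C#N>>C[C:1]1=[C:2](C#N)[C@H:5](Sc2ccccc2)[CH:6]=[CH:4][CH2:8]1`. On this one C8-C1 forms and C5-C2 forms. In either product C4-C6 rises to a double bond, while C8-C4 and C6-C5 drop to a single bond and C1-C2 drops from a triple to a double bond. Now we read the two rings. The ortho ring puts the sulfur-bearing C5 next to the cyano-bearing C2, and the meta ring puts C5 next to the methyl-bearing C1.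

What might one expect from these drawings alone? The forecaster reasoned that the sulfur lone pair would concentrate density at C8. The forecaster reasoned that the cyano group would pull the accepting orbital of the alkyne onto C1. The forecaster judged that joining C8 to C1 would be the best pairing. The forecaster argued that the meta path would have a poor orbital match. The forecaster expected that the ortho path would have the lower barrier. The forecaster thought that the methyl on the alkyne would blunt the polarization of the triple bond and limit the gap between the barriers.

We need energies now. The setting, unless another is named: electronic energy, ωB97M-V/def2-TZVP//B3LYP-D3(BJ)/def2-SVP, the gas phase, with a barrier measured from the separated molecules. On the two barriers, the blind forecast that the ortho path would have the lower barrier holds: the barrier in electronic energy above the separated molecules at ωB97M-V/def2-TZVP//B3LYP-D3(BJ)/def2-SVP in the gas phase on the meta path, 23.5 kcal/mol, is higher than that on the ortho path, 21.6 kcal/mol. The blind forecast of 2.5 kcal/mol for the gap by which the ortho path would lie below the other, both barriers taken in electronic energy above the separated molecules at ωB97M-V/def2-TZVP//B3LYP-D3(BJ)/def2-SVP in the gas phase, came out 0.6 kcal/mol too large, which counts as a hit. Side by side, the barrier in electronic energy above the separated molecules at ωB97M-V/def2-TZVP//B3LYP-D3(BJ)/def2-SVP in the gas phase of the meta path lies 1.9 kcal/mol above that of the ortho path. The ortho path is favoured over the meta path, of the paths computed.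

Now we go to the saddle points themselves. At both of them the reacting atoms form a ring of six atoms. How far have the new bonds come there? Bond orders are Wiberg bond orders in the IAO basis, at B3LYP-D3(BJ)/def2-SVP. We take the meta path: C8-C2 stands at 31% of its change in bond order at the meta transition state, and C5-C1 stands at 25% of its change in bond order. We turn to the ortho path: C8-C1 stands at 41% of its change in bond order at the ortho transition state, and C5-C2 stands at 14% of its change in bond order. C8-C1 is further along than C5-C2 at the ortho transition state.

Next we put the two saddle points in one view. For the average progress of the new bonds, the mean share of their change in bond order that the two forming bonds have made at the ortho transition state, 28%, and that at the meta transition state, 28%, are about the same. The balance between the two bonds is the next question on the board, and here the synchronicity at the meta transition state, 0.90, is larger than that at the ortho transition state, 0.50. As for where the saddle points sit on their paths, the transition state is early in both paths.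

What about the two products? The reaction energy in electronic energy between the separate, relaxed molecules of the two sides at ωB97M-V/def2-TZVP//B3LYP-D3(BJ)/def2-SVP in the gas phase on the ortho path, -65.7 kcal/mol, and that on the meta path, -65.8 kcal/mol, are about the same. One more comparison goes on the board: the barrier in electronic energy above the separated molecules at B3LYP-D3(BJ)/def2-SVP in the gas phase on the meta path, 17.3 kcal/mol, is higher than that on the ortho path, 12.7 kcal/mol.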